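Which groups sit at the reacting atoms? In `[O:3]=[S@@:2]([S:8][CH2:7]c1ccccc1)c1ccccc1F` two sulfur atoms are bonded to each other. S2 carries O3 by a double bond and also a phenyl ring with fluorine ortho to the ring carbon bonded to S2. S8 carries a benzyl group, and C7 is its methylene carbon, bearing the unsubstituted phenyl ring, S8 and two hydrogens, one of which is H7.

The reaction as drawn is `Fc1ccccc1[S@@:2](=[O:3])[S:8][CH2:7]c1ccccc1>>Fc1ccccc1[S:2][OH:3].c1ccc([CH:7]=[S:8])cc1`.

As drawn, from left to right, this step is a syn elimination of a thiosulfinate over five centres, giving a thiocarbonyl compound and a sulfenic acid.

What happens to H7? It changes partner: the H7-C7 bond breaks, and the H7-O3 bond forms. The hydrogen is taken from the benzyl carbon by the oxygen on the other sulfur atom.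

What separates the two products? The S8-S2 bond breaks. It is the one link between the benzyl part and the fluorinated aryl part, so the single reactant gives two molecules.

What do the reacting atoms make at the saddle point? There S2, O3, H7, C7 and S8 form a ring of five atoms.

What is new in each product? C7-S8 rises to a double bond, and C7 now bears the phenyl ring and one hydrogen in `[S:8]=[CH:7]c1ccccc1`. S2-O3 drops to a single bond, and O3 now bears the former H7 as a hydroxyl group on S2 in `OSc1ccccc1F`.

In the steps of this class one molecule passes through the saddle point; either barrier is a height above the reactant at its lowest located minimum; energies, harmonic frequencies and geometries are from B3LYP-D3(BJ)/def2-SVP, gas phase.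

The energy that vibrations keep at absolute zero, the zero-point energy, differs between starting point and saddle point: that difference is added to the electronic barrier.

This step's barrier goes from 15.0 kcal/mol in electronic energy to 11.5 kcal/mol with zero-point energy: by -3.5 kcal/mol.

Among 96 steps of this class the correction runs from -3.9 kcal/mol to -3.3 kcal/mol in four cases of five, with -3.5 kcal/mol as its median; the step told here lies inside that range.

The class's lesson for a further step: electronic barrier less 3.5 kcal/mol for the barrier with zero-point energy; a margin of 0.4 kcal/mol covered at least four in five counted steps.

15.0 kcal/mol less 3.5 kcal/mol leaves 11.5 kcal/mol; computed: 11.5 kcal/mol; the gap, 0.0 kcal/mol, lies inside the margin. A basis as small as def2-SVP describes oxidised sulfur poorly. On the same geometries the more reliable ωB97M-V/def2-TZVP gives this step an electronic barrier of 26.4 kcal/mol.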